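The forecaster thought of a ketene closing onto an aldehyde in one step the moment it saw these structures. Let us put the same structures on the board for you: partner A is `CO[C:3](C)=[C:5]=O`, which bears C3 and C5, and partner B is `[O:8]=[CH:4]CF`, which bears C4 and O8. C3 carries a methoxy group and a methyl group, and C5 is the middle carbon of the cumulene with its own oxygen. C4 is the aldehyde carbon and carries the fluoromethyl group, and O8 is the aldehyde oxygen. You can read the changes straight off the drawing. C3-C4 forms and C5-O8 forms, while C3-C5 drops to a single bond and C4-O8 drops to a single bond. The product is a four-membered lactone.

What can you make of this with no computer at hand? The forecaster judged C5 to be strongly electrophilic and open to attack. It expected O8 to reach toward C5 first, and it expected C3 to swing toward C4 only then. So C5-O8 should be well advanced at the transition state, with C3-C4 still long. The methoxy group on C3 and the fluoromethyl group on C4 were thought to pull the carbon-carbon distance in somewhat. The forecaster judged that these two groups should ease the barrier; it reasoned that an uncatalysed closure would still have to pay for a bent, partly zwitterionic transition state. The forecaster concluded that one bond largely made and the other partly made would place the transition state centrally along the path.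

Now open the calculation. What kind of path is it? The path has a single stage, and the saddle point on it has a single imaginary frequency of 358i cm-1. Where do the reacting atoms stand there? Take the carbon-carbon contact: the optimised structure has a C3-C4 distance of 2.26 Å at the transition state. The forecast of 2.20 Å for C3-C4 came out 0.06 Å too short, which counts as a hit. The same pair shows a C3-C4 distance of 1.56 Å at the product end of the path. And the carbon-oxygen contact? Here the saddle point has a C5-O8 distance of 2.05 Å at the transition state. The forecast of 1.80 Å for C5-O8 came out 0.25 Å too short. For this pair you then read a C5-O8 distance of 1.37 Å at the product end of the path.

One convention before you go on: by bond order is meant the Wiberg bond order in the IAO basis, by charge the IAO charge, at B3LYP-D3(BJ)/def2-SVP. How far along are the new bonds? The calculation finds C3-C4 with a bond order of 0.27 at the transition state and C5-O8 with a bond order of 0.27. The two old multiple bonds carry C3-C5 with a bond order of 1.30 and C4-O8 with a bond order of 1.48. In terms of progress, C3-C4 has made 27% of its change in bond order, and C5-O8 has made 25% of its change in bond order. The forecast that C5-O8 would be well ahead of C3-C4 does not hold: the two are about equally advanced. The two forming bonds have made 26% of their change in bond order on average. You can also write this as a synchronicity of 0.96 at the transition state. What does that make of the position of the transition state along the path? The blind forecast that the transition state would be central does not hold: this is an early transition state.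

Which way does charge run between the partners? The gap from the HOMO of partner A to the LUMO of partner B at B3LYP-D3(BJ)/def2-SVP, 4.1 eV, is smaller than the gap from the HOMO of partner B to the LUMO of partner A at B3LYP-D3(BJ)/def2-SVP, 6.0 eV, and partner A has given up 0.16 e of charge at the transition state.

Now the energy. Barriers are counted from the complex of the two partners; unless something else is named they are given in electronic energy, in the gas phase, at ωB97X-D/def2-SVP//B3LYP-D3(BJ)/def2-SVP. What does it cost to bend the partners into shape? The electronic distortion energy of partner A at B3LYP-D3(BJ)/def2-SVP in the gas phase, 15.9 kcal/mol, is larger than that of partner B, 5.8 kcal/mol. Against that stands an electronic interaction energy of -12.0 kcal/mol between the two distorted partners at the transition state at B3LYP-D3(BJ)/def2-SVP in the gas phase. And the whole step? The path ends with a -40.9 kcal/mol reaction energy in electronic energy between the minima at the two ends of the path at ωB97X-D/def2-SVP//B3LYP-D3(BJ)/def2-SVP in the gas phase. How high is the pass itself? Keeping the structures of the saddle point and of the minima on both sides as B3LYP-D3(BJ)/def2-SVP gave them, the barrier in electronic energy above the complex of the two partners in the gas phase is 19.7 kcal/mol at B3LYP-D3(BJ)/def2-SVP, 21.4 kcal/mol at M06-2X/6-31G(d), 17.4 kcal/mol at PBE0-D3(BJ)/def2-TZVP, 22.9 kcal/mol at ωB97X-D/6-311+G(d,p) and 22.4 kcal/mol at ωB97X-D/def2-SVP. The blind forecast of 28.0 kcal/mol for the barrier in electronic energy above the complex of the two partners at ωB97X-D/def2-SVP//B3LYP-D3(BJ)/def2-SVP in the gas phase came out 5.6 kcal/mol too high.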